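In `O=[C:3]=[C:2](F)F.C1COC(C[C:4]#[CH:5])O1>>O=[C:3]1[C:2](F)(F)[C:4](CC2OCCO2)=[CH:5]1`, two fluorine atoms sit on C2 and a doubly bonded oxygen sits on C3. C5 carries a hydrogen, and C4 carries a methylene group that leads to a five-membered ring with two oxygen atoms. Partner A is `O=[C:3]=[C:2](F)F`, which bears C2 and C3, and partner B is `[CH:5]#[C:4]CC1OCCO1`, which bears C4 and C5.

The step drawn here, read from left to right, is a [2+2] cycloaddition of a ketene with an alkyne to a cyclobutenone.

What has to change between the drawn ends? C2-C4 forms and C3-C5 forms, both between the two partners. Within partner A, C2-C3 drops to a single bond, and within partner B the triple bond C5-C4 ends up as a double bond in the new ring.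

What do the two new contacts look like at the saddle point? The optimised structure has C2-C4 at 2.84 Å and C3-C5 at 1.98 Å at the transition state.

Distances alone leave the bonding open. For that, charges are IAO charges and bond orders are Wiberg bond orders in the IAO basis, at B3LYP-D3(BJ)/def2-SVP. Which of the two new bonds has come further? Here C2-C4 has made 7% of its change in bond order at the transition state, and C3-C5 has made 33% of its change in bond order.

In what sequence do they change along the whole path? In the calculation, along the path C3-C5 changes before C2-C4.

Is there an intermediate on the way? The path runs in two stages through a single transition state, with no minimum between them. And where between the two ends does the saddle point lie? This is an early transition state.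

Which partner gives electrons as the two meet? At the saddle point, partner B has given up 0.23 e of charge at the transition state, and partner A has taken up 0.23 e of charge at the transition state.

The next questions concern energies, and energies are given in electronic energy at ωB97M-V/def2-TZVP//B3LYP-D3(BJ)/def2-SVP in the gas phase and a barrier is counted from the complex of the two partners, unless something else is named.

What does it cost to bring each partner into its shape at the saddle point? The answer differs between them: the electronic distortion energy of partner A at B3LYP-D3(BJ)/def2-SVP in the gas phase, 13.6 kcal/mol, is larger than that of partner B, 2.7 kcal/mol. What acts between the two bent partners? The calculation finds an electronic interaction energy of -18.6 kcal/mol between the two distorted partners at the transition state at B3LYP-D3(BJ)/def2-SVP in the gas phase.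

How high is the climb from the complex? The calculation gives a 10.0 kcal/mol barrier above the complex of the two partners, in electronic energy at ωB97M-V/def2-TZVP//B3LYP-D3(BJ)/def2-SVP in the gas phase.

Where does the step end, once the ring is closed? The path finishes with a reaction energy that comes to -68.9 kcal/mol between the minima at the two ends of the path, in electronic energy at ωB97M-V/def2-TZVP//B3LYP-D3(BJ)/def2-SVP in the gas phase.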